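`C=[C:6]=[CH:4]C.C#[C:5][C:9](C)=O`

Let us start with what is on the board. In the allene, C4 carries a methyl group and a hydrogen, and C6 is the central carbon, with a methylene end on its other side. In the other partner, C5 is the internal alkyne carbon, and it is bonded to C9, the carbonyl carbon, which carries a methyl group. The reaction as drawn is `C=[C:6]=[CH:4]C.C#[C:5][C:9](C)=O>>C#[C:5][C@H:4](C)[C:6](=C)[C:9](C)=O`. Reading across the arrow, C9-C6 forms, C5-C4 forms and C9-C5 breaks, while C4-C6 drops to a single bond. So C9 moves from C5 to C6, and the reacting atoms make a ring of four atoms at the transition state.

From these structures the forecaster reasoned that C5 would reach toward C4 and push electron density onto C6. The forecaster mistook this for positive character at C6, though added electron density gives negative character, and argued that C6 would then pull C9 toward it, and that C9 should begin bonding to C6 while its bond to C5 still stands. The forecaster concluded that C9-C6 would change earlier than C9-C5. It reasoned that the two neutral partners would need to bond extensively before the acyl shift could pay off, so the transition state should be late. The forecaster expected two stages through one saddle: carbon-carbon bonding, then acyl migration. Charge separation with no stabilisation and the four-centre arrangement of C5, C4, C6 and C9 should set the height of the barrier.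

Now we walk along the path, with two conventions on the board. Unless something else is named, an energy here is an electronic energy at B3LYP-D3(BJ)/def2-SVP in the gas phase, and a barrier is counted from the complex of the two partners. Bond orders are Wiberg bond orders in the IAO basis.

The atom to watch is C9: at 3% of the stretch of the path in which the bonds change the electronic energy at B3LYP-D3(BJ)/def2-SVP in the gas phase is 24.9 kcal/mol above the complex of the two partners, with C9-C6 at 2.25 Å (bond order 0.12), C5-C4 at 2.54 Å (0.02), C9-C5 at 1.48 Å (0.99).

Where does the transition state lie? The transition state lies at 48% of the stretch of the path in which the bonds change. The blind forecast that the transition state would be late does not hold: the three forming and breaking bonds have made 44% of their change in bond order at the transition state, on average: by that measure (under 40% early, over 60% late) it is central; where it lies on the way, in per cent of the stretch, is another measure.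

How high is that saddle? The calculation gives a barrier in electronic energy above the complex of the two partners at ωB97M-V/def2-TZVP//B3LYP-D3(BJ)/def2-SVP in the gas phase that comes to 58.8 kcal/mol. The path itself has a barrier in electronic energy above the complex of the two partners at B3LYP-D3(BJ)/def2-SVP in the gas phase that comes to 55.2 kcal/mol. The blind forecast of 33.0 kcal/mol for the barrier in electronic energy above the complex of the two partners at B3LYP-D3(BJ)/def2-SVP in the gas phase came out 22.2 kcal/mol too low.

Do the bonds change together or one after the other? Along the path C9-C6 changes before C5-C4. The blind forecast that C9-C6 would change before C9-C5 along the path holds: along the path C9-C5 lags behind C9-C6. Bond by bond, C9-C6 is half changed at 28% of the stretch of the path in which the bonds change. For the second new bond, C5-C4 is half changed at 58% of that stretch. For the bond that breaks, C9-C5 is half changed at 62% of that stretch. The forecaster's expectation that C5-C4 bonding would come first does not hold: C9-C6 forms ahead of it. As for the shape of the path, the blind forecast that the path would run in two stages does not hold: the path has a single stage.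

Next on the path, we look at C4 as well as C9: at 49% of the stretch of the path in which the bonds change the electronic energy at B3LYP-D3(BJ)/def2-SVP in the gas phase is 55.1 kcal/mol above the complex of the two partners, with C9-C6 at 1.59 Å (bond order 0.81), C5-C4 at 2.12 Å (0.31), C9-C5 at 1.65 Å (0.75).

At 49% of that stretch the path is not yet at its end: the energy there lies 88.9 kcal/mol above the minimum at the product end of the path. The path as a whole has a reaction energy of -33.8 kcal/mol in electronic energy between the minima at the two ends of the path at B3LYP-D3(BJ)/def2-SVP in the gas phase.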